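`CO[C:3]1=[C:5](OC)[C@H:8](OC)[C:1]1=O`

Look at the ring first: C1 is the carbonyl carbon, C3 and C5 share the ring double bond and carry a methoxy group each, and C8, bonded to C1, bears a methoxy group and one hydrogen. Here is the step as drawn: `CO[C:3]1=[C:5](OC)[C@H:8](OC)[C:1]1=O>>CO[C:3](/[C:5](OC)=[CH:8]\OC)=[C:1]=O`. As drawn, from left to right, this step is an electrocyclic ring opening of a cyclobutenone to a vinylketene. Which bonds change? C1-C8 breaks, C3-C5 drops to a single bond, C1-C3 rises to a double bond, and C5-C8 rises to a double bond.

What would you expect from the structures alone? The forecaster reasoned that the methoxy group on C8 would turn as C1-C8 breaks. It thought that a strong donor would prefer to turn outward, away from the ketene. The forecaster judged that the product as drawn has this group turned inward. It concluded that this disfavoured sense should cost energy, and that the barrier should lie above that of an unsubstituted cyclobutenone.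

And the energy of the step? The forecaster reasoned that opening the small ring should help. It mistakenly thought that the methoxy group on C3 would stabilise the ketone through the ring double bond (it is the one on C5 that does so), and that this supposed gain would be partly lost at a ketene carbon. It expected no special stabilisation from the ketene and some discomfort from the inward methoxy group, so it judged the opening moderately uphill.

So how high is the barrier? Barriers are counted from the reactant at its lowest located minimum; unless something else is named they are given in electronic energy, in the gas phase, at ωB97M-V/def2-TZVP//B3LYP-D3(BJ)/def2-SVP. For this saddle point the calculation gives a 39.0 kcal/mol barrier in electronic energy above the reactant at its lowest located minimum at ωB97M-V/def2-TZVP//B3LYP-D3(BJ)/def2-SVP in the gas phase. The blind forecast of 34.0 kcal/mol for the barrier in electronic energy above the reactant at its lowest located minimum at ωB97M-V/def2-TZVP//B3LYP-D3(BJ)/def2-SVP in the gas phase was 5.0 kcal/mol too low.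

Now take that bare electronic energy and walk through the other kinds. Next comes a 37.6 kcal/mol barrier in electronic energy with zero-point energy above the reactant at its lowest located minimum at ωB97M-V/def2-TZVP//B3LYP-D3(BJ)/def2-SVP in the gas phase. The enthalpy of activation is the heat content of the saddle point minus that of the reactant, with vibrations and thermal motion included. On that scale you find a 37.4 kcal/mol barrier in enthalpy above the reactant at its lowest located minimum at ωB97M-V/def2-TZVP//B3LYP-D3(BJ)/def2-SVP in the gas phase. Free energy brings a 38.5 kcal/mol barrier in free energy (harmonic, 1 atm) above the reactant at its lowest located minimum at ωB97M-V/def2-TZVP//B3LYP-D3(BJ)/def2-SVP in the gas phase. Treat the low modes after Grimme and you have a 38.1 kcal/mol barrier in free energy (low modes after Grimme, 1 atm) above the reactant at its lowest located minimum at ωB97M-V/def2-TZVP//B3LYP-D3(BJ)/def2-SVP in the gas phase. And the standard state? Here you read a 38.5 kcal/mol barrier in free energy (harmonic, 1 M) above the reactant at its lowest located minimum at ωB97M-V/def2-TZVP//B3LYP-D3(BJ)/def2-SVP in the gas phase beside a 38.1 kcal/mol barrier in free energy (low modes after Grimme, 1 M) above the reactant at its lowest located minimum at ωB97M-V/def2-TZVP//B3LYP-D3(BJ)/def2-SVP in the gas phase.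

Now keep the geometries and change the method. On the geometries optimised at B3LYP-D3(BJ)/def2-SVP, the saddle point's and those of the minima on both sides, the barrier in electronic energy above the reactant at its lowest located minimum in the gas phase comes to 33.0 kcal/mol at B3LYP-D3(BJ)/def2-SVP, 38.1 kcal/mol at M06-2X/6-311+G(d,p), 38.1 kcal/mol at M06-2X/def2-TZVP, 40.1 kcal/mol at ωB97X-D/def2-SVP and 39.0 kcal/mol at ωB97M-V/def2-TZVP. What does each change amount to? In electronic energy in the gas phase, the change from B3LYP-D3(BJ)/def2-SVP to M06-2X/6-311+G(d,p)//B3LYP-D3(BJ)/def2-SVP raises the barrier, counted from the reactant at its lowest located minimum, by 5.1 kcal/mol. Then, in electronic energy in the gas phase, the change from B3LYP-D3(BJ)/def2-SVP to M06-2X/def2-TZVP//B3LYP-D3(BJ)/def2-SVP raises the barrier, counted from the reactant at its lowest located minimum, by 5.1 kcal/mol. Finally, in electronic energy in the gas phase, the change from B3LYP-D3(BJ)/def2-SVP to ωB97X-D/def2-SVP//B3LYP-D3(BJ)/def2-SVP raises the barrier, counted from the reactant at its lowest located minimum, by 7.0 kcal/mol.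

What happens when you surround the molecule with a continuum? Going from the gas phase to a conductor-like polarizable continuum model of acetonitrile at B3LYP-D3(BJ)/def2-SVP, in electronic energy, moves the barrier, counted from the reactant at its lowest located minimum, by 1.0 kcal/mol, which counts as about the same, and going from the gas phase to the SMD (solvation model based on density) continuum model of acetonitrile at B3LYP-D3(BJ)/def2-SVP, in electronic energy, raises the barrier, counted from the reactant at its lowest located minimum, by 1.2 kcal/mol. For the other solvent, going from the gas phase to a conductor-like polarizable continuum model of toluene at B3LYP-D3(BJ)/def2-SVP, in electronic energy, moves the barrier, counted from the reactant at its lowest located minimum, by 0.6 kcal/mol, which counts as about the same, and going from the gas phase to the SMD (solvation model based on density) continuum model of toluene at B3LYP-D3(BJ)/def2-SVP, in electronic energy, moves the barrier, counted from the reactant at its lowest located minimum, by 1.0 kcal/mol, which counts as about the same.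

Where does the step lead? It ends with a reaction energy in electronic energy between the minima at the two ends of the path at B3LYP-D3(BJ)/def2-SVP in the gas phase that comes to 19.2 kcal/mol. It also has a reaction energy in electronic energy between the minima at the two ends of the path at ωB97M-V/def2-TZVP//B3LYP-D3(BJ)/def2-SVP in the gas phase that comes to 22.5 kcal/mol. It further shows a reaction energy in electronic energy between the separate, relaxed molecules of the two sides at ωB97M-V/def2-TZVP//B3LYP-D3(BJ)/def2-SVP in the gas phase that comes to 17.5 kcal/mol. As to the energy of the whole step, the blind forecast of 8.0 kcal/mol for the reaction energy in electronic energy between the separate, relaxed molecules of the two sides at ωB97M-V/def2-TZVP//B3LYP-D3(BJ)/def2-SVP in the gas phase was 9.5 kcal/mol too low.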